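`[cH:3]1[cH:11][cH:9][n:7][n:10][cH:8]1.CC(C)(C)/[CH:5]=[CH:6]/[N+](=O)[O-]>>CC(C)(C)[C@H:5]1[C@@H:9]2[CH:11]=[CH:3][C@@H:8]([N:10]=[N:7]2)[C@@H:6]1[N+](=O)[O-]`

`[cH:3]1[cH:11][cH:9][n:7][n:10][cH:8]1.CC/[CH:5]=[CH:6]/[N+](=O)[O-]>>CC[C@@H:5]1[C@H:9]2[CH:11]=[CH:3][C@H:8]([N:10]=[N:7]2)[C@H:6]1[N+](=O)[O-]`

The two reactions shown share their class: either one, taken from left to right as drawn, is a Diels-Alder reaction of an azine with an alkene or allene.

One thing differs between the two structures: the group on C5, a tert-butyl group in the tert-butyl member and an ethyl group in the ethyl member. The left-hand side of each reaction has two molecules. One is pyridazine, a six-membered ring running C3, C11, C9, N7, N10, C8. The other is an alkene with its double bond between C5 and C6, where C5 carries the group that varies and C6 carries a nitro group. The right-hand side has one molecule, a bicycle with C8 and C9 as bridgeheads, linked by three two-atom bridges: N10 and N7, C3 and C11, C6 and C5. The same bonds change in both members. The new bonds are C9-C5 and C8-C6, and no connection between two atoms is gone. C5-C6 drops to a single bond, and so do C9-N7, N10-C8, C11-C9 and C3-C8. N7-N10 rises to a double bond, and C3-C11 rises to a double bond. On the left, the varied group sits directly on an atom whose bonds change: C5, one end of the alkene double bond. On the right, it sits on that same atom, now a ring carbon bonded to the bridgehead C9 and to C6.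

The level B3LYP-D3(BJ)/def2-SVP and the gas phase are common to the four reaction energies; the same structures, optimised at B3LYP-D3(BJ)/def2-SVP, are used for both kinds of energy, and the harmonic frequencies come from that level; lower means more negative or less positive, and a lower member is named only where the two differ by more than 1.0 kcal/mol; both reaction energies are defined alike: the difference between the separate, relaxed molecules of the two sides, with the left-hand side subtracted; each free energy is that of ideal gases at 1 atm and 298.15 K; where two molecules become one, the free motion of two is traded for vibration in one, and the entropy so lost puts the reaction energy in free energy above the electronic one.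

In electronic energy, -7.3 kcal/mol is computed as the reaction energy of the tert-butyl member, -7.7 kcal/mol as that of the ethyl member; neither is named as the lower, since 0.4 kcal/mol is too close to call.

In free energy the reaction energy of the tert-butyl member is 10.5 kcal/mol and that of the ethyl member 9.2 kcal/mol; the ethyl member's reaction energy is the lower of the two, by 1.3 kcal/mol.

The ethyl member's reaction energy less the tert-butyl member's equals the energy of an exchange on paper, in which the ethyl member's reaction runs forwards and the tert-butyl member's backwards.

From electronic energy to free energy, +17.8 kcal/mol is the shift of the tert-butyl member's reaction energy and +16.9 kcal/mol that of the ethyl member's; the difference between the two changes by 0.9 kcal/mol, from -0.4 kcal/mol to -1.3 kcal/mol.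

From 277 reactions of this class 319 pairs were formed and counted: the median shift of a reaction energy is 18.9 kcal/mol in size, the median change of a difference 0.6 kcal/mol; eight in ten differences change by 1.1 kcal/mol or less; for the 233 pairs that can be ranked in electronic energy, the ranking in free energy is the same in 213, reversed in none and too close to call in 20; the pairs counted for the class include this pair.

In the case of one more pair from this class, the difference in electronic energy serves as the estimate in free energy, to within 1.1 kcal/mol eight times out of ten; in 213 of the 233 ranked pairs the lower member stays the same; single reaction energies are shifted at least twice as much, 18.9 kcal/mol against 0.6 kcal/mol in the median; the counts compare one setting with the other and give no verdict on the harmonic treatment.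

Held against that rule, this pair's difference changes by 0.9 kcal/mol, within the rule's 1.1 kcal/mol; the call is too close in electronic energy; in free energy the lower reaction energy belongs to the ethyl member.

How often such an estimate holds was counted on some computed cases of the class; for further cases it may hold less often.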